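`C[N+:9](C)([O-:6])[CH2:7]/[CH:4]=[CH:3]/c1cccc(F)c1`

C3-O6 and C7-N9 are the two bonds to look at in this reaction: `C[N+:9](C)([O-:6])[CH2:7]/[CH:4]=[CH:3]/c1cccc(F)c1>>C[N:9](C)[O:6][C@@H:3](c1cccc(F)c1)[CH:4]=[CH2:7]`. The step drawn here, read from left to right, is a [2,3]-Meisenheimer rearrangement of an allylic amine oxide.

The starting molecule is a dimethyl amine oxide. As drawn, N9 carries a formal positive charge and O6 a formal negative charge. The allyl chain hangs from N9 through the methylene carbon C7, runs on to C4 and ends at C3, which bears a meta-fluorophenyl group. The double bond between C3 and C4 is drawn trans.

The product is an isomer of that molecule: an open-chain O-allyl hydroxylamine, in which a dimethylamino nitrogen, N9, is joined to O6 and O6 is joined to C3. On this side C3-O6 is the new bond, and C7-N9 is lost. The double bond has changed places along the chain: C3-C4 drops to a single bond, and C4-C7 rises to a double bond. C7, a methylene carbon tied to nitrogen on the left, is now the terminal carbon of a vinyl group. C3, an alkene carbon on the left, is now a stereocentre, drawn with one defined configuration, and it holds the aryl group and the oxygen on the same carbon. Neither N9 nor O6 carries a formal charge in the product.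

For both reaction energies the reactant side's energy is taken off the product side's: a difference between the reactant and the product, each at its lowest located minimum; a single level serves throughout, B3LYP-D3(BJ)/def2-SVP in the gas phase, for geometries and harmonic frequencies too; in this class one molecule becomes another. This step's reaction energy: -12.6 kcal/mol in electronic energy, -13.6 kcal/mol with zero-point energy; the correction is -1.0 kcal/mol. Zero-point energy is what vibrations hold even at absolute zero; the number of molecules stays the same, so no free motion is traded for vibration: the correction comes from vibrations that have grown stiffer or softer. For the 14,077 computed steps of whatever class in which one molecule becomes another, the largest with 26 non-hydrogen atoms, the middle one of the corrections is 0.0 kcal/mol; four in five stay between -0.9 kcal/mol and +1.8 kcal/mol; so a step of no known class is estimated by its electronic reaction energy unchanged, with 1.8 kcal/mol as the margin. Among 33 counted steps of this class the median correction is -0.7 kcal/mol; -1.0 kcal/mol to -0.1 kcal/mol holds four in five; this step lies at the lower end of that range. The finer rule puts the reaction energy with zero-point energy of a further step of the class at its electronic reaction energy less 0.7 kcal/mol, margin 0.6 kcal/mol, as far as that range reaches from the median; both margins are on the correction between the two kinds of energy, neither on the level's own error. Here the rule by the count of molecules leaves -12.6 kcal/mol as it stands, and the calculation gives -13.6 kcal/mol: a gap of 1.0 kcal/mol, inside that rule's margin of 1.8 kcal/mol. The class's rule, worked likewise: -12.6 kcal/mol less 0.7 kcal/mol gives -13.3 kcal/mol, 0.3 kcal/mol from the computed -13.6 kcal/mol, inside the class's margin of 0.6 kcal/mol; of the two the class's rule lands nearer.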